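At the reactant end of the path two molecules lie side by side with every bond as drawn. One is `C=CC[N+:9](=[CH2:1])[O-:8]`. In it C1 is a methylene carbon with a double bond to N9, N9 carries the formal positive charge and an allyl group, and O8 carries the formal negative charge. The other is `C/[CH:3]=[CH:2]/C(F)(F)F`, an alkene in which C3 bears a methyl group and C2 bears the trifluoromethyl group.

What has to happen to reach `C=CC[N:9]1[CH2:1][C@H:3](C)[C@@H:2](C(F)(F)F)[O:8]1`? C1-C3 forms and O8-C2 forms. C1-N9 drops to a single bond, and C3-C2 drops to a single bond. The product holds a ring of five atoms, made up of N9, C1, C3, C2 and O8. The allyl group on N9 keeps its own double bond throughout. At the transition state the reacting atoms form a ring of five atoms, and its shape is endo. Endo and exo go by the alkene's methyl group here, and not by its trifluoromethyl group.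

Several things are open. How does the bond change spread over the path, in one sweep or in separate parts? Where on the path does the transition state lie? How high is it? And how do C1-C3 and O8-C2 stand at the top and near the product end?

Two conventions come in at this point. For the bonds, by bond order is meant the Wiberg bond order in the IAO basis. For the energies, the level is B3LYP-D3(BJ)/def2-SVP in the gas phase and the energies are given in electronic energy, unless something else is named; a barrier is counted from the complex of the two partners.

The question of the spread is taken up at once: along the path the bonds change in one stage.

Where is the top? In the computed path the transition state comes at 46% of the stretch of the path in which the bonds change, and judged by how far the bond changes have come, the transition state is early.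

What is there to look at in the molecule at that place? The two contacts that close the ring, one from the methylene carbon to the methyl-bearing carbon, the other from the oxygen to the carbon with the trifluoromethyl group. The calculation finds that 46% into the stretch of the path in which the bonds change, the electronic energy at B3LYP-D3(BJ)/def2-SVP in the gas phase stands at 11.9 kcal/mol above the complex of the two partners; C1-C3 is 2.11 Å long (bond order 0.43), O8-C2 is 2.13 Å long (0.34).

How high is the climb, then? The path's own top corresponds to a barrier of 11.9 kcal/mol in electronic energy above the complex of the two partners at B3LYP-D3(BJ)/def2-SVP in the gas phase. On the same geometries, a second level of theory yields a barrier of 15.1 kcal/mol in electronic energy above the complex of the two partners at ωB97M-V/def2-TZVP//B3LYP-D3(BJ)/def2-SVP in the gas phase.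

When does each of the two contacts pass the midpoint of its change? For the carbon-carbon contact, C1-C3 reaches half of its change at 50% of the stretch of the path in which the bonds change. For the oxygen-carbon contact, O8-C2 reaches half of its change at 59% of that stretch.

What remains is the product end. The things to look at there are again the two ring-closing contacts, and with them the energy of the whole system against the complex from which the climb was counted. How do they stand shortly ahead of the finished ring? In the optimised path, 96% into the stretch of the path in which the bonds change, the electronic energy at B3LYP-D3(BJ)/def2-SVP in the gas phase stands at 14.2 kcal/mol below the complex of the two partners; C1-C3 is 1.58 Å long (bond order 0.94), O8-C2 is 1.62 Å long (0.85).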